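What happens in this step, `CC(C)CC[S@H+:2][SiH2-:5]>>CC(C)CC[S:2][SiH3:5]`?

You asked what happens, so let us go slowly and read the drawing before any calculation comes in. Look at the left side. S2 carries three things: a branched chain of five carbons, the hydrogen H2 and the silicon atom Si5. It also bears a formal plus charge. Si5 sits next to it with two hydrogens of its own and a formal minus charge.

Now the right side. S2 keeps the chain and Si5, and H2 is gone from it. Si5 carries three hydrogens, and H2 is one of them. Both formal charges have disappeared. Count the hydrogens as a check: S2 holds one on the left and none on the right, Si5 holds two on the left and three on the right. Nothing leaves and nothing joins from outside, and the atoms on the two sides are the same.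

So, comparing the two sides, one bond must form and one must break: Si5-H2 forms, and S2-H2 breaks. The link between S2 and Si5 is drawn as a single bond on both sides, and the carbon chain is drawn the same way on both sides as well. H2 is the atom to keep your eye on.

The step drawn here, read from left to right, is a shift of a hydrogen from sulfur to silicon in the Lewis adduct of a silylene with a single thiol molecule, the second half of the insertion into the S-H bond, computed in the gas phase.

To follow H2 along the path, you need two conventions. Unless the sentence names something else, read every energy as electronic energy at B3LYP-D3(BJ)/def2-SVP in the gas phase and every barrier as measured from the minimum at the reactant end of the path. By bond order is meant the Wiberg bond order in the IAO basis, by charge the IAO charge.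

Start with the two bonds at H2, which are Si5-H2 and S2-H2. 47% into the stretch of the path in which the bonds change, the electronic energy at B3LYP-D3(BJ)/def2-SVP in the gas phase stands at 14.1 kcal/mol above the minimum at the reactant end of the path; Si5-H2 is 1.76 Å long (bond order 0.37), S2-H2 is 1.50 Å long (0.61).

Where does the transition state lie? 59% of the stretch of the path in which the bonds change lies before the transition state. Judged by how far the bond changes have come at the transition state, 56% on average (under 40% early, over 60% late), the transition state is central; the per cent of the stretch says where it lies on the way, which is another measure.

How high is that saddle point? The step has a barrier of 14.7 kcal/mol at B3LYP-D3(BJ)/def2-SVP in the gas phase, in electronic energy, above the minimum at the reactant end of the path. A second reading of the same step gives a barrier of 18.5 kcal/mol at ωB97M-V/def2-TZVP//B3LYP-D3(BJ)/def2-SVP in the gas phase, in electronic energy, above the minimum at the reactant end of the path.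

The path runs in one stage.

Beyond the saddle point, turn back to H2 and its two neighbours, S2 and Si5. 91% into the stretch of the path in which the bonds change, the electronic energy at B3LYP-D3(BJ)/def2-SVP in the gas phase stands at 9.3 kcal/mol above the minimum at the reactant end of the path; Si5-H2 is 1.52 Å long (bond order 0.84), S2-H2 is 1.96 Å long (0.14).

From the point at 91% of that stretch the energy has 52.7 kcal/mol yet to fall to the minimum at the product end of the path. The whole step has a reaction energy of -43.4 kcal/mol at B3LYP-D3(BJ)/def2-SVP in the gas phase, in electronic energy, between the minima at the two ends of the path.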